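Look first at what sits on the reacting atoms: `CS/[CH:7]=[CH:9]/[CH:8]=[CH2:5].CCOC(=O)[C:6]#[CH:4]>>CCOC(=O)[C:6]1=[CH:4][CH2:5][CH:8]=[CH:9][C@H:7]1SC`. C7 carries a methylthio group and C6 carries an ethyl ester, while C4 bears a hydrogen and C5 is a methylene end. What has to happen? C5-C4 forms and C7-C6 forms, so the drawn product carries a ring of six atoms. In the same step C8-C9 rises to a double bond, while C5-C8 and C9-C7 each drop to a single bond.

As drawn, from left to right, this step is a Diels-Alder reaction with an alkyne as the dienophile.

Turning an acyl group about its bond to the alkyne carbon can give more than one saddle point, and only one of them is given here, so its barrier is not shown to be the lowest; in a check of twelve reactions of ester and ketone alkynes (b3lyp-d3bj with def2-svp, three starts each, one group turned) two or three were found, the next about as high as the lowest on ten.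

What barrier should you look for from the structures alone? The forecaster reasoned that the methylthio group on C7 would raise the diene's occupied frontier orbital and that the ester on C6 would lower the alkyne's empty orbital. Such a pairing was expected to cut the barrier below that of an unactivated diene and alkyne. The forecaster thought that the diene's need for its s-cis form would work against this and that the alkyne carbons would have to bend out of linearity. And the energy of the whole step? The forecaster reasoned that an alkyne would release more energy than an alkene because its triple bond would relax into a double bond. Conjugation between the new double bond and the ester was expected to help a little further.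

Now to the calculation. The level is ωB97M-V/def2-TZVP//B3LYP-D3(BJ)/def2-SVP in the gas phase, the energies are given in electronic energy and a barrier is counted from the separated molecules, unless something else is named. How high is the saddle point? The calculation gives a 14.3 kcal/mol barrier in electronic energy above the separated molecules at ωB97M-V/def2-TZVP//B3LYP-D3(BJ)/def2-SVP in the gas phase. On that climb, the blind forecast of 17.0 kcal/mol for the barrier in electronic energy above the separated molecules at ωB97M-V/def2-TZVP//B3LYP-D3(BJ)/def2-SVP in the gas phase came out 2.7 kcal/mol too high.

That bare electronic value is your start, so what comes in next? With zero-point energy you have a 15.9 kcal/mol barrier in electronic energy with zero-point energy above the separated molecules at ωB97M-V/def2-TZVP//B3LYP-D3(BJ)/def2-SVP in the gas phase. Enthalpy brings a 15.0 kcal/mol barrier in enthalpy above the separated molecules at ωB97M-V/def2-TZVP//B3LYP-D3(BJ)/def2-SVP in the gas phase. Free energy is the next kind, and there you find a 30.3 kcal/mol barrier in free energy (harmonic, 1 atm) above the separated molecules at ωB97M-V/def2-TZVP//B3LYP-D3(BJ)/def2-SVP in the gas phase.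

The treatment of low modes after Grimme gives each vibration an entropy between that of a harmonic oscillator and that of a free rotor, closer to the rotor the softer the vibration, while zero-point energy and enthalpy stay harmonic. That treatment yields a 30.5 kcal/mol barrier in free energy (low modes after Grimme, 1 atm) above the separated molecules at ωB97M-V/def2-TZVP//B3LYP-D3(BJ)/def2-SVP in the gas phase. Passing to the molar standard state, the harmonic treatment gives a 28.4 kcal/mol barrier in free energy (harmonic, 1 M) above the separated molecules at ωB97M-V/def2-TZVP//B3LYP-D3(BJ)/def2-SVP in the gas phase. The Grimme treatment at that standard state gives a 28.6 kcal/mol barrier in free energy (low modes after Grimme, 1 M) above the separated molecules at ωB97M-V/def2-TZVP//B3LYP-D3(BJ)/def2-SVP in the gas phase.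

Every figure so far starts from the separated molecules. Where else can you start? At the reactant end of the path the two partners sit in a complex, a minimum of its own. Counted from that complex, the calculation has a 19.1 kcal/mol barrier in electronic energy above the complex of the two partners at ωB97M-V/def2-TZVP//B3LYP-D3(BJ)/def2-SVP in the gas phase. Free energy counted from there comes to a 22.6 kcal/mol barrier in free energy (harmonic, 1 atm) above the complex of the two partners at ωB97M-V/def2-TZVP//B3LYP-D3(BJ)/def2-SVP in the gas phase. With low modes after Grimme you get a 21.4 kcal/mol barrier in free energy (low modes after Grimme, 1 atm) above the complex of the two partners at ωB97M-V/def2-TZVP//B3LYP-D3(BJ)/def2-SVP in the gas phase. How far apart do the two zeros lie? Counted from the complex of the two partners the barrier in electronic energy at B3LYP-D3(BJ)/def2-SVP in the gas phase is 7.3 kcal/mol higher than counted from the separated molecules. The depth of the complex is no sharp number here: in a double-zeta basis close partners borrow each other's basis functions, and that lowers both the complex and the transition state by a few kcal/mol against the separated molecules.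

Where does the step lead? It leads to `CCOC(=O)C1=CCC=C[C@H]1SC`. The path shows a reaction energy that comes to -66.2 kcal/mol in electronic energy between the minima at the two ends of the path at ωB97M-V/def2-TZVP//B3LYP-D3(BJ)/def2-SVP in the gas phase. You also get a reaction energy that comes to -66.6 kcal/mol in electronic energy between the minima at the two ends of the path at B3LYP-D3(BJ)/def2-SVP in the gas phase. The two sides give a reaction energy that comes to -71.3 kcal/mol in electronic energy between the separate, relaxed molecules of the two sides at ωB97M-V/def2-TZVP//B3LYP-D3(BJ)/def2-SVP in the gas phase. The blind forecast of -48.0 kcal/mol for the reaction energy in electronic energy between the separate, relaxed molecules of the two sides at ωB97M-V/def2-TZVP//B3LYP-D3(BJ)/def2-SVP in the gas phase came out 23.3 kcal/mol too high.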